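`C[C@H:1]1O[CH2:7]C[C@H]1O`

A: Three bonds are at stake. C1-H1 breaks, C7-H7 breaks, and H1-H7 forms. The starting molecule is `C[C@H:1]1O[CH2:7]C[C@H]1O`, a five-membered ring with one oxygen in it.

B: Let me place the atoms. C1 carries the methyl group and H1, and it sits next to the ring oxygen. C7 is the ring carbon on the other side of that same oxygen, and it holds H7.

A: Right. The two carbons flank the oxygen, and each gives up one hydrogen. The two hydrogens leave as `[H][H]`. What stays is `C[C:1]1=[O+][CH-:7]C[C@H]1O`, drawn with a double bond from C1 to a positively charged oxygen and a negative charge on C7. The hydroxyl group on the neighbouring carbon is untouched.

B: Then the questions are these. Do the carbon-hydrogen bonds and the new bond between the hydrogens change as one event or in sequence? Where along the path does the transition state lie? How high is the barrier?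

A: Two conventions, then we walk. On the bond orders, bond orders are Wiberg bond orders in the IAO basis. On the energies, energies are given in electronic energy at B3LYP-D3(BJ)/def2-SVP in the gas phase, unless something else is named, and a barrier is counted from the minimum at the reactant end of the path.

B: Start with the sequence, beginning at C7.

A: In the calculation, along the path C7-H7 and H1-H7 change together.

B: And the hydrogen on C1?

A: There too, along the path C1-H1 and H1-H7 change together.

B: What is the overall form of the path?

A: As computed, the path runs in two stages through a single transition state, with no minimum between them.

B: Now show me a point in the middle of the stretch. I want the distance between the two hydrogens there, and what each carbon still holds of its hydrogen.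

A: Looking at the two hydrogens and their carbons, at 51% of the stretch of the path in which the bonds change the electronic energy at B3LYP-D3(BJ)/def2-SVP in the gas phase is 79.7 kcal/mol above the minimum at the reactant end of the path, with H1-H7 at 0.89 Å (bond order 0.66), C7-H7 at 1.75 Å (0.29), C1-H1 at 1.86 Å (0.25).

B: Where is the transition state from there?

A: Further on: the transition state comes at 65% of the stretch of the path in which the bonds change.

B: How does that count in terms of the bonds themselves?

A: By that measure, judged by how far the bond changes have come, the transition state is late.

B: Is any one of the three bonds out of line with the others at that point?

A: The optimised saddle point settles that: H1-H7, C7-H7 and C1-H1 are about equally far along at the transition state.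

B: Then take one point beyond the saddle. The thing to look at is the pair of hydrogens again, and the gap that has opened to C1 and to C7.

A: Past the top, at 73% of the stretch of the path in which the bonds change the electronic energy at B3LYP-D3(BJ)/def2-SVP in the gas phase is 80.4 kcal/mol above the minimum at the reactant end of the path, with H1-H7 at 0.81 Å (bond order 0.84), C7-H7 at 2.01 Å (0.13), C1-H1 at 2.12 Å (0.11).

B: That leaves the height. What does the path's own level say?

A: The climb from `C[C@H]1OCC[C@H]1O` comes out as a barrier in electronic energy above the minimum at the reactant end of the path at B3LYP-D3(BJ)/def2-SVP in the gas phase that comes to 80.5 kcal/mol.

B: And with the second functional on the same geometries?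

A: The single-point calculation yields a barrier in electronic energy above the minimum at the reactant end of the path at ωB97M-V/def2-TZVP//B3LYP-D3(BJ)/def2-SVP in the gas phase that comes to 88.3 kcal/mol.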